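Bonds to make and break in `COc1cccc([C:3](=[O:9])[CH:10]=[C:2]=[O:6])c1.C[C:7]#[CH:4]>>COc1cccc(-[c:3]2[o:9][cH:4][c:7](C)[c:2](=[O:6])[cH:10]2)c1`: O9-C4 and C2-C7 form, and none breaks outright. As drawn, from left to right, this step is a [4+2] cycloaddition of an alpha-oxoketene with an alkyne to a 4H-pyran-4-one.

Start with the ketene, `COc1cccc([C:3](=[O:9])[CH:10]=[C:2]=[O:6])c1`. Its reacting chain runs O9, C3, C10, C2. O9 is the ketone oxygen, double-bonded to C3. C3 also carries the aryl ring, a benzene ring with a methoxy group meta to the point of attachment. C10 bears one hydrogen and is joined to C3 by a single bond and to C2 by a double bond. C2 is the central ketene carbon, with O6 double-bonded on its other side.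

The alkyne is propyne, `C[C:7]#[CH:4]`. C4 is the terminal carbon and bears one hydrogen, and C7 carries the methyl group. The two are joined by the triple bond.

O9 and C2, the two ends of the chain, each pick up one alkyne carbon: O9 takes C4 and C2 takes C7. The bonds in between reorganise as well. C4-C7 drops to a double bond. C10-C2 drops to a single bond. C3-C10 rises to a double bond. O9-C3 drops to a single bond. Note for later: no hydrogen changes its atom, and the methoxy and methyl groups stay as they are.

New in the product, `COc1cccc(-[c:3]2[cH:10][c:2](=[O:6])[c:7](C)[cH:4][o:9]2)c1`, is a six-membered ring through O9, C3, C10, C2, C7 and C4, with O9 as the ring oxygen. C2 is now a ring carbonyl carbon bearing O6.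

Counted from the separated molecules: electronic energies, gas phase, geometries from B3LYP-D3(BJ)/def2-SVP throughout. This step's barrier is 17.5 kcal/mol at B3LYP-D3(BJ)/def2-SVP and 25.8 kcal/mol at ωB97M-V/def2-TZVP: it moves by +8.3 kcal/mol. Its class, 47 steps computed alike, has a median of +7.3 kcal/mol for that change, with eight of ten from +6.1 kcal/mol to +8.3 kcal/mol: this step lies at the upper edge of that span. For a next step of this class computed alike: add the class's median to the barrier at B3LYP-D3(BJ)/def2-SVP and allow for 1.2 kcal/mol: so near the sum came to the barrier at ωB97M-V/def2-TZVP in eight of ten or more of these steps. For this step too the sum came within the allowance: 24.8 kcal/mol, 1.0 kcal/mol from its barrier at ωB97M-V/def2-TZVP.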